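`[c:2]1([cH:5]ccc[c:4]1[O:3]C)-[c:8]1[n:1]c(c(c(=O)[n:7]1[CH3:9])O)C(N[C@@H](c1ccc(F)cc1)C)=O`

The molecule joins a pyrimidinone ring to a methoxyphenyl ring through a single bond from C8 of the former to C2 of the latter: `[c:2]1([cH:5]ccc[c:4]1[O:3]C)-[c:8]1[n:1]c(c(c(=O)[n:7]1[CH3:9])O)C(N[C@@H](c1ccc(F)cc1)C)=O`. Around the pyrimidinone ring sit a hydroxy group, a ring carbonyl and a carboxamide, and the amide nitrogen carries a chiral ethyl carbon with a para-fluorophenyl ring. These substituents lie on the side of the ring away from C8, and this account leaves them aside. The neural network potential OrbMol v2 gave both geometries and energies. The starting form and the final form carry the same drawing, and the moving part is the link C2-C8. No bond forms or breaks: this is a turn around the bond between two aromatic rings, through the plane. The atoms to watch are those flanking the link. Of the four atoms beside the axis, C4 bears a methoxy group, C5 bears a hydrogen, N7 bears a methyl group and N1 is bare. Each ring thus offers its partner a substituted edge and a plain one, and in a passage through the plane these edges must slide past each other.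

The drawing leaves several matters open. Which edge meets which at the top of the barrier? How far do the ring planes come into line, and how far do they turn away again? Does the link itself stretch, or does the angle at C8 give way? How near do the passing atoms come? What does the passage cost, and does either form lie lower at the end?

At the top of the barrier C4 faces N1 and C5 faces N7. A second flat form, C4 beside N7, was left out. The angle between the two ring planes goes from about 60° in the starting form to 8° at the top of the barrier and to about 65° in the final form. The dihedral angle C4-C2-C8-N7 is -171° at the top of the barrier. The framework around the link answers next. C2-C8 passes from 1.49 Å through 1.50 Å at the top of the barrier to 1.49 Å. The angle C2-C8-N1 is 118° in the starting form, 116° at the top of the barrier and 118° in the final form. The contacts along the edges complete the picture of the geometry. Where C4 passes N1, O3···N1 closes to 2.52 Å at the top of the barrier. At the top of the barrier, where C5 meets N7, H5···H9 is down to 1.89 Å. The potential stands in for ωB97M-V/def2-TZVPD. The remaining question concerns the energy along this path. The measure is gas-phase electronic energy, from the starting form. The turn through the plane carries a 14.6 kcal/mol barrier. The path started from a single starting conformer. End minus start is 0.1 kcal/mol, too little to call one the lower.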